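`c1coc([C:5]([O:8][CH2:6][CH:4]=[CH2:7])=[S:1])n1`

The ring in which the bonds change has six atoms, S1, C5, O8, C6, C4 and C7, and all of them can be found in the reaction as drawn: `c1coc([C:5]([O:8][CH2:6][CH:4]=[CH2:7])=[S:1])n1>>c1coc([C:5](=[O:8])[S:1][CH2:7][CH:4]=[CH2:6])n1`. On the left, C5 carries a double bond to S1 and a single bond to O8, and O8 holds the allyl chain through C6, whose other end is the terminal alkene carbon C7. On the right, the same chain hangs from S1 through C7, and C6 has become the terminal alkene carbon. Two bonds are at stake: S1-C7 forms and O8-C6 breaks. Around the ring, C5-O8 rises to a double bond, S1-C5 drops to a single bond, C6-C4 rises to a double bond, and C4-C7 drops to a single bond. The oxazole ring on C5 has no bond drawn as changing. The step drawn here, read from left to right, is a concerted [3,3] rearrangement of an O-allylic thiono compound to the S-allylic thiolo compound. At the saddle point the six atoms of the ring lie in a boat.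

One saddle point, yet several figures can be quoted as its barrier. How high is it in bare electronic energy? Where does it stand once vibrational terms enter? What do other levels give on the same geometries? What do continuum media do to it? And where does the step lead?

A reference has to come first: what follows is electronic energy at ωB97M-V/def2-TZVP on geometries from B3LYP-D3(BJ)/def2-SVP in the gas phase wherever nothing else is named, with each barrier counted from the reactant at its lowest located minimum. For this saddle point the calculation gives a barrier in electronic energy above the reactant at its lowest located minimum at ωB97M-V/def2-TZVP//B3LYP-D3(BJ)/def2-SVP in the gas phase that comes to 32.9 kcal/mol.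

From this bare electronic energy, the chain of kinds of energy proceeds one link at a time. Zero-point energy comes in at the next link, where the step has a barrier in electronic energy with zero-point energy above the reactant at its lowest located minimum at ωB97M-V/def2-TZVP//B3LYP-D3(BJ)/def2-SVP in the gas phase that comes to 31.5 kcal/mol. Going from electronic energy to electronic energy with zero-point energy at B3LYP-D3(BJ)/def2-SVP in the gas phase lowers the barrier, counted from the reactant at its lowest located minimum, by 1.4 kcal/mol. Enthalpy is the next link, with a barrier in enthalpy above the reactant at its lowest located minimum at ωB97M-V/def2-TZVP//B3LYP-D3(BJ)/def2-SVP in the gas phase that comes to 31.2 kcal/mol. Going from electronic energy to enthalpy at B3LYP-D3(BJ)/def2-SVP in the gas phase lowers the barrier, counted from the reactant at its lowest located minimum, by 1.7 kcal/mol. Free energy comes after it, and the calculation places a barrier in free energy (harmonic, 1 atm) above the reactant at its lowest located minimum at ωB97M-V/def2-TZVP//B3LYP-D3(BJ)/def2-SVP in the gas phase that comes to 31.9 kcal/mol on the step. Going from electronic energy to free energy (harmonic, 1 atm) at B3LYP-D3(BJ)/def2-SVP in the gas phase moves the barrier, counted from the reactant at its lowest located minimum, by 1.0 kcal/mol, which counts as about the same. With the low modes treated after Grimme, the same saddle point has a barrier in free energy (low modes after Grimme, 1 atm) above the reactant at its lowest located minimum at ωB97M-V/def2-TZVP//B3LYP-D3(BJ)/def2-SVP in the gas phase that comes to 31.9 kcal/mol. The standard state of a free energy for a dissolved species is the reference concentration to which that free energy is referred, as a reference pressure serves for a gas. In the concentration standard state, the harmonic treatment yields a barrier in free energy (harmonic, 1 M) above the reactant at its lowest located minimum at ωB97M-V/def2-TZVP//B3LYP-D3(BJ)/def2-SVP in the gas phase that comes to 31.9 kcal/mol. The treatment after Grimme, in that same standard state, yields a barrier in free energy (low modes after Grimme, 1 M) above the reactant at its lowest located minimum at ωB97M-V/def2-TZVP//B3LYP-D3(BJ)/def2-SVP in the gas phase that comes to 31.9 kcal/mol.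

Now the geometries stay fixed while the electronic method changes. On the geometries optimised at B3LYP-D3(BJ)/def2-SVP, the saddle point's and those of the minima on both sides, the barrier in electronic energy above the reactant at its lowest located minimum in the gas phase comes to 28.5 kcal/mol at B3LYP-D3(BJ)/def2-SVP, 28.8 kcal/mol at B3LYP/6-31G(d), 33.2 kcal/mol at M06-2X/6-311+G(d,p) and 32.9 kcal/mol at ωB97M-V/def2-TZVP. Each of the other levels can then be set beside the one that produced the geometries. Set against B3LYP-D3(BJ)/def2-SVP, B3LYP/6-31G(d)//B3LYP-D3(BJ)/def2-SVP moves the barrier, counted from the reactant at its lowest located minimum, by 0.3 kcal/mol, which counts as about the same, both in electronic energy in the gas phase. Set against B3LYP-D3(BJ)/def2-SVP, M06-2X/6-311+G(d,p)//B3LYP-D3(BJ)/def2-SVP raises the barrier, counted from the reactant at its lowest located minimum, by 4.7 kcal/mol, both in electronic energy in the gas phase.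

Continuum media come last. Going from the gas phase to a conductor-like polarizable continuum model of acetonitrile at B3LYP-D3(BJ)/def2-SVP, in electronic energy, lowers the barrier, counted from the reactant at its lowest located minimum, by 2.1 kcal/mol, and going from the gas phase to the SMD (solvation model based on density) continuum model of acetonitrile at B3LYP-D3(BJ)/def2-SVP, in electronic energy, lowers the barrier, counted from the reactant at its lowest located minimum, by 2.0 kcal/mol. Going from the gas phase to a conductor-like polarizable continuum model of toluene at B3LYP-D3(BJ)/def2-SVP, in electronic energy, lowers the barrier, counted from the reactant at its lowest located minimum, by 1.1 kcal/mol, and going from the gas phase to the SMD (solvation model based on density) continuum model of toluene at B3LYP-D3(BJ)/def2-SVP, in electronic energy, lowers the barrier, counted from the reactant at its lowest located minimum, by 1.1 kcal/mol.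

There remains the end of the path. The calculation assigns the step a reaction energy in electronic energy between the minima at the two ends of the path at B3LYP-D3(BJ)/def2-SVP in the gas phase that comes to -10.5 kcal/mol. The same two minima have a reaction energy in electronic energy between the minima at the two ends of the path at ωB97M-V/def2-TZVP//B3LYP-D3(BJ)/def2-SVP in the gas phase that comes to -12.0 kcal/mol.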